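`CC(=O)OC[N+:3]([BH-:5](C)C)=[CH2:4]>>CC(=O)OC[N:3]([B:5](C)C)[CH3:4]`

`CC(C)C[N+:3]([BH-:5](C)C)=[CH2:4]>>CC(C)C[N:3]([B:5](C)C)[CH3:4]`

Taken from left to right as drawn, the one reaction is a hydride shift from boron to carbon in the Lewis adduct of a borane and an imine and so is the other.

One group is changed between the two reactions: the acetoxymethyl member has an acetoxymethyl group on N3, and the isobutyl member has an isobutyl group there. On the left-hand side of each reaction stands one molecule in which N3 is bonded to B5 and joined by a double bond to the methylene carbon C4. B5 carries two methyl groups and the hydrogen H5. N3 bears a positive formal charge and B5 a negative one. On the right-hand side stands one neutral molecule. The bond H5-C4 is new there, and C4 is now a methyl carbon on N3. The bond B5-H5 is gone, and C4-N3 drops to a single bond. In both members the changed group stands on N3 on each side of the reaction, so it sits on an atom whose bonds change, and it is next to C4 and B5. Its methylene carbon is the point of attachment to N3. The acetoxy end of the one group and the branched end of the other lie further off.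

The level B3LYP-D3(BJ)/def2-SVP and electronic energy are common to the four reaction energies; a difference of 1.0 kcal/mol or less is too close to call; above that, the lower reaction energy is the more negative or less positive one; a reaction energy is, for both members, the difference between the reactant and the product, each at its lowest located minimum, left-hand side subtracted from right-hand side; in the solvent model no structure is relaxed again: reactants and products stand as optimised in the gas phase.

In the gas phase the reaction energy of the acetoxymethyl member is -39.8 kcal/mol and that of the isobutyl member -35.1 kcal/mol; the difference comes to 4.7 kcal/mol, and the lower value belongs to the acetoxymethyl member.

In a conductor-like polarizable continuum model of acetonitrile the acetoxymethyl member shows a reaction energy of -34.7 kcal/mol, the isobutyl member one of -29.9 kcal/mol; the acetoxymethyl member's reaction energy is the lower of the two, by 4.8 kcal/mol.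

Run the isobutyl member's reaction forwards and the acetoxymethyl member's backwards, on paper: the energy of that exchange is the isobutyl member's reaction energy less the acetoxymethyl member's.

The shifts from the gas phase to the conductor-like model of acetonitrile are +5.1 kcal/mol (the acetoxymethyl member) and +5.2 kcal/mol (the isobutyl member); the difference was +4.7 kcal/mol and becomes +4.8 kcal/mol: a change of 0.1 kcal/mol.

For 115 pairs from 80 reactions of the class, a pair's difference changes by a median of 0.6 kcal/mol, against 5.5 kcal/mol for a reaction energy alone, both as sizes; in eight pairs out of ten the change is 1.0 kcal/mol or less; 79 pairs can be ranked in the gas phase, and in the conductor-like model of acetonitrile the ranking is unchanged in 69, reversed in none and lost, as too close, in 10; this pair was itself counted.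

In the case of one more pair from this class, carry the difference in the gas phase over unchanged; eight times out of ten the difference in the conductor-like model of acetonitrile lies within 1.0 kcal/mol of that; the ranking is kept in 69 of 79 ranked pairs; single reaction energies are shifted at least twice as much, 5.5 kcal/mol against 0.6 kcal/mol in the median; what is measured is the change of medium, not the error of the continuum model.

The rule, applied to this pair, misses by 0.1 kcal/mol, within the 1.0 kcal/mol allowed; the acetoxymethyl member stays the lower member, in the gas phase and in the conductor-like model of acetonitrile.

How often such an estimate holds was counted on some computed cases of the class; for further cases it may hold less often.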